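Student: How high is the barrier for this cycloaddition, and what does each level of theory say about it?

Let us begin with what the drawings show. The first molecule, `Cl[C:4]#[N+:8][O-:1]`, is a short chain: a chlorine atom sits on C4, C4 is triply bonded to N8, N8 carries a formal positive charge, and the terminal O1 carries a formal negative charge. The second molecule, `C[C:7]1=[CH:6]CCC1=O`, is a five-membered carbon ring. Its double bond lies between C7 and C6. C7 bears a methyl group and is directly joined to the carbonyl carbon of the ring; C6 bears one hydrogen and is joined to a methylene group.

Now compare with the product, `C[C@:7]12C(=O)CC[C@H:6]1[C:4](Cl)=[N:8][O:1]2`. Two bonds form: C4-C6 forms and O1-C7 forms. C6-C7 drops to a single bond, and the triple bond C4-N8 becomes a double bond in the drawing. The chlorine stays on C4, the methyl group stays on C7, and C7 and C6 become stereocentres shared by two fused rings. At the saddle point the reacting atoms O1, N8, C4, C6 and C7 form a ring of five atoms.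

The saddle point and the minima on both sides were optimised at B3LYP-D3(BJ)/def2-SVP in the gas phase; the other levels are single points on those geometries. What remains open can be put as questions. How high does the saddle point lie above the two separate molecules? What value does each of the other levels give? By how much does each differ from the geometry's own level?

A word on the convention comes before any energy: barriers are counted from the separated molecules; unless something else is named they are given in electronic energy, in the gas phase, at B3LYP-D3(BJ)/def2-SVP.

For the height of the saddle point, the barrier in electronic energy above the separated molecules in the gas phase, always with the saddle point and the minima on both sides as optimised at B3LYP-D3(BJ)/def2-SVP, comes to 3.9 kcal/mol at B3LYP-D3(BJ)/def2-SVP, 7.0 kcal/mol at B3LYP-D3(BJ)/def2-TZVP and 8.6 kcal/mol at ωB97X-D/def2-SVP.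

The reaction energies deserve a paragraph of their own. The geometry's own level yields a reaction energy in electronic energy between the separate, relaxed molecules of the two sides at B3LYP-D3(BJ)/def2-SVP in the gas phase that comes to -47.8 kcal/mol. With the other basis set the calculation finds a reaction energy in electronic energy between the separate, relaxed molecules of the two sides at B3LYP-D3(BJ)/def2-TZVP//B3LYP-D3(BJ)/def2-SVP in the gas phase that comes to -43.2 kcal/mol. The third level has a reaction energy in electronic energy between the separate, relaxed molecules of the two sides at ωB97X-D/def2-SVP//B3LYP-D3(BJ)/def2-SVP in the gas phase that comes to -53.9 kcal/mol.

Now the shifts of the barrier against the geometry's own level, in the same order. As for the basis set, going from B3LYP-D3(BJ)/def2-SVP to B3LYP-D3(BJ)/def2-TZVP//B3LYP-D3(BJ)/def2-SVP, in electronic energy in the gas phase, raises the barrier, counted from the separated molecules, by 3.1 kcal/mol. As for the third level, going from B3LYP-D3(BJ)/def2-SVP to ωB97X-D/def2-SVP//B3LYP-D3(BJ)/def2-SVP, in electronic energy in the gas phase, raises the barrier, counted from the separated molecules, by 4.6 kcal/mol. Outside that comparison, ωB97M-V/def2-TZVP, which benchmarks usually find more accurate, gives this step a reaction energy of -55.1 kcal/mol on the same geometries.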